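`O=[C:5]=[CH:7]Cl.C[CH:9]=[O:1]>>C[C@@H:9]1[C@H:7](Cl)[C:5](=O)[O:1]1`

`O=[C:5]=[CH:7]Cl.FC(F)(F)[CH:9]=[O:1]>>O=[C:5]1[C@H:7](Cl)[C@H:9](C(F)(F)F)[O:1]1`

As drawn, from left to right, either reaction is a [2+2] cycloaddition of a ketene with a carbonyl compound to a beta-lactone.

A single group separates the two structures: the methyl group on C9 in the methyl member is replaced by a trifluoromethyl group in the trifluoromethyl member. The ketene partner is chloroketene in both reactions; its central carbon, C5, carries the ketene oxygen and is double-bonded to C7, which bears one chlorine and one hydrogen. The carbonyl partner is acetaldehyde in the methyl member and trifluoroacetaldehyde in the trifluoromethyl member. In each of these aldehydes, C9 is double-bonded to O1 and bears one hydrogen and the varied group. Both reactions form the same two bonds, C7-C9 and C5-O1. No bond breaks completely: C7-C5 drops to a single bond, and C9-O1 drops to a single bond. The varied group is attached directly to C9, an atom that receives a new bond, and its own carbon is outside the bonds that form. Each product is a beta-lactone with a four-membered ring of C5, C7, C9 and O1. In this ring, C5 keeps its exocyclic carbonyl oxygen, C7 bears the chlorine, and C9 bears the methyl or trifluoromethyl group.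

Either member's barrier starts from the separated molecules; the level B3LYP-D3(BJ)/def2-SVP and the gas phase hold for every barrier here; two barriers that lie 1.0 kcal/mol or less apart count as too close to call; no structure is optimised anew for the other kind of energy: geometries and harmonic frequencies are those of B3LYP-D3(BJ)/def2-SVP; a zero-point-corrected energy holds the electronic energy and the zero-point energy of the harmonic vibrations. In electronic energy the calculation gives 14.2 kcal/mol for the methyl member and 12.4 kcal/mol for the trifluoromethyl member; between the two lies a gap of 1.8 kcal/mol, the trifluoromethyl member being the lower. The barriers in the zero-point-corrected energy are 16.0 kcal/mol for the methyl member and 13.7 kcal/mol for the trifluoromethyl member: the two lie 2.3 kcal/mol apart, and the trifluoromethyl member has the lower barrier. With the change of the kind of energy the methyl member's barrier moves by +1.8 kcal/mol and the trifluoromethyl member's by +1.3 kcal/mol; the trifluoromethyl member's barrier less the methyl member's makes a gap of -1.8 kcal/mol before the change and of -2.3 kcal/mol after, a move of 0.5 kcal/mol. Among 461 counted pairs that 357 reactions of the class form, a single barrier moves by a median of 1.6 kcal/mol, the gap of a pair by a median of 0.1 kcal/mol, signs left aside; eight of ten gaps keep within 0.3 kcal/mol; counted over the 338 pairs whose gap is called in electronic energy: the same order in the zero-point-corrected energy in 333, the other order in none, too close to call in 5; the count holds this pair too. Where a further pair of the class comes in, the estimate of the gap in the zero-point-corrected energy is the gap in electronic energy, to within 0.3 kcal/mol in eight cases of ten; a barrier by itself moves by 1.6 kcal/mol in the median, at least twice as far as a gap (0.1 kcal/mol); these numbers are on the change of the kind of energy alone, not on how true the harmonic treatment is. The gap of this pair moves by 0.5 kcal/mol, which lies beyond the 0.3 kcal/mol of eight in ten; the trifluoromethyl member has the lower barrier in electronic energy and in the zero-point-corrected energy alike: the order holds.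

How often such an estimate holds was counted on some computed cases of the class; for further cases it may hold less often.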